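What does the transition state of the step `Br[C:1]([CH:5]=[CH2:3])=[CH2:4].Fc1cccc(C[CH:6]=[O:7])c1>>Fc1cccc(C[C@@H:6]2[CH2:3][CH:5]=[C:1](Br)[CH2:4][O:7]2)c1` look like, how long are its two forming bonds, and how high is its barrier?

The forecaster had the structures, the bonds that change, the level and the medium in front of it. No number of the calculation was open to it. The step drawn here, read from left to right, is a hetero-Diels-Alder reaction of a diene with a heterodienophile. Partner A is `[CH2:3]=[CH:5][C:1](=[CH2:4])Br`, which bears C1, C3, C4 and C5, and partner B is `[O:7]=[CH:6]Cc1cccc(F)c1`, which bears C6 and O7. In partner A the bromine stands on C1, which carries a double bond to C4 and a single bond to C5, and C5 carries a double bond to C3. In partner B the carbonyl group joins C6 to O7, and C6 carries a methylene group that leads to the fluorinated benzene ring. Two bonds form, C3-C6 and C4-O7. C5-C1 rises to a double bond. C3-C5 drops to a single bond, C1-C4 drops to a single bond and C6-O7 drops to a single bond. The drawn product holds a ring of six atoms, O7, C6, C3, C5, C1 and C4, with the bromine on C1.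

The forecaster reasoned that an aldehyde carbonyl would be a poor two-atom partner without a strong acceptor or a catalyst. It thought that the methylene group would insulate C6 from the fluorinated ring and would lend little activation. The forecaster judged that the bromine on C1 would neither strongly raise nor strongly lower the reactivity of partner A. From these points the forecaster inferred its figure for the barrier of the uncatalysed step. The forecaster expected the two forming bonds to be clearly unequal. It took C3 for the nucleophilic end, probably wrongly, as π donation from the bromine favours C4, and it reasoned that C3 and the electrophilic carbonyl carbon C6 would bond ahead of the other pair. It expected C4-O7 to lag because C4 stood next to the bromine-bearing C1 and oxygen would be the less eager partner. The forecaster reasoned that both bonds would still be long at the saddle point and the diene only partly flattened. It concluded that the transition state would lie about midway along the path.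

The saddle point in the calculation is the exo one, and its reacting atoms form a ring of six atoms. It has a single imaginary frequency of 550i cm-1, and along the path the bonds change in one stage. The optimised structure has C3-C6 at 2.06 Å at the transition state. The forecast of 2.08 Å for C3-C6 came out 0.02 Å too long, which counts as a hit. The other new bond shows C4-O7 at 2.02 Å. The forecast of 2.30 Å for C4-O7 came out 0.28 Å too long. The closed ring has C3-C6 at 1.53 Å at the product end of the path and C4-O7 at 1.41 Å. Along the reaction coordinate itself, C3-C6 makes up 60% of the stretching of the two forming bonds in the imaginary mode, and C4-O7 makes up 40% of the stretching of the two forming bonds in the imaginary mode.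

The next question concerns the electronic picture of the saddle point. The charges are IAO charges and the bond orders are of Wiberg's kind, in the IAO basis, at B3LYP-D3(BJ)/def2-SVP. On this scale the new bonds carry a bond order of 0.46 for C3-C6 at the transition state and a bond order of 0.36 for C4-O7. The carbon framework of the diene has a bond order of 1.39 for C5-C1, a bond order of 1.43 for C3-C5 and a bond order of 1.45 for C1-C4. The carbonyl bond has a bond order of 1.44 for C6-O7. Measured as progress, C3-C6 has covered 46% of the way to its product bond order, and C4-O7 has covered 38% of the way to its product bond order. The two forming bonds have made 42% of their change in bond order on average. The blind forecast that the transition state would be central holds: this is a central transition state. Charge passes between the molecules as well: partner A has given up 0.18 e of charge at the transition state, and partner B has taken up 0.18 e of charge at the transition state.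

Energies come next. For these, the setting, unless another is named: electronic energy, ωB97M-V/def2-TZVP//B3LYP-D3(BJ)/def2-SVP, the gas phase, with a barrier measured from the separated molecules. Of the two frontier pairings, the gap from the HOMO of partner B to the LUMO of partner A at B3LYP-D3(BJ)/def2-SVP, 5.5 eV, is smaller than the gap from the HOMO of partner A to the LUMO of partner B at B3LYP-D3(BJ)/def2-SVP, 5.8 eV. Bringing the molecules into their saddle-point shapes has a cost, and the electronic distortion energy of partner B at B3LYP-D3(BJ)/def2-SVP in the gas phase, 14.4 kcal/mol, is smaller than that of partner A, 26.3 kcal/mol. The 26.3 kcal/mol of electronic energy to distort partner A, the 14.4 kcal/mol of electronic energy to distort partner B and the electronic interaction energy of -21.1 kcal/mol between them add up to the barrier of 19.6 kcal/mol in electronic energy above the separated molecules at B3LYP-D3(BJ)/def2-SVP in the gas phase. Turning to the medium, at B3LYP-D3(BJ)/def2-SVP, in electronic energy, the SMD (solvation model based on density) continuum model of acetonitrile in place of the gas phase raises the barrier, counted from the separated molecules, by 1.3 kcal/mol. With the nonpolar continuum, at B3LYP-D3(BJ)/def2-SVP, in electronic energy, the SMD (solvation model based on density) continuum model of toluene in place of the gas phase moves the barrier, counted from the separated molecules, by 1.0 kcal/mol: the two values count as about the same. The whole step comes to a reaction energy of -29.4 kcal/mol between the separate, relaxed molecules of the two sides, in electronic energy at ωB97M-V/def2-TZVP//B3LYP-D3(BJ)/def2-SVP in the gas phase.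

The last question is the height of the barrier itself. Keeping the structures of the saddle point and of the minima on both sides as B3LYP-D3(BJ)/def2-SVP gave them, the barrier in electronic energy above the separated molecules in the gas phase is 19.6 kcal/mol at B3LYP-D3(BJ)/def2-SVP, 27.4 kcal/mol at B3LYP/6-31G(d), 17.8 kcal/mol at PBE0-D3(BJ)/def2-SVP, 21.1 kcal/mol at PBE0-D3(BJ)/def2-TZVP and 26.0 kcal/mol at ωB97M-V/def2-TZVP. The blind forecast of 27.0 kcal/mol for the barrier in electronic energy above the separated molecules at ωB97M-V/def2-TZVP//B3LYP-D3(BJ)/def2-SVP in the gas phase came out 1.0 kcal/mol too high, which counts as a hit.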